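What has to happen to the atoms in `COC(=O)[C:6](C#N)=[N+:9]=[N-:1].C[CH:7]=[CH2:4]>>COC(=O)[C@@:6]1(C#N)[N:9]=[N:1][C@@H:7](C)[CH2:4]1`, and how high is the barrier on the way there?

Start with the bonds. Two bonds have to be made: C6-C4 and N1-C7. No bond breaks outright, but two bonds are drawn double on the left and single on the right: C6-N9 drops to a single bond, and C4-C7 drops to a single bond.

Now look at what each atom carries. C6 is the carbon of the diazo unit; it bears the ester group and the cyano group, and it has no hydrogen. N9 is the inner nitrogen, drawn with a formal plus charge, and N1 is the terminal nitrogen, drawn with a formal minus charge. So the chain C6, N9, N1 offers two ends, C6 and N1. The alkene offers two ends as well: C4 is its methylene end, and C7 is the end that bears the methyl group. The drawn product pairs C6 with C4 and N1 with C7.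

Walk around the product: C6, N9, N1, C7, C4 and back to C6. That is a ring of five atoms, with a double bond between the two nitrogens and no formal charges left. C6 is a ring carbon with four single bonds, to N9, to C4, to the ester group and to the cyano group. C7 stands between N1 and C4 and still bears its methyl group. C4 is a ring methylene between C6 and C7. C6 and C7 are both drawn as stereocentres.

Both C6-C4 and N1-C7 form in the same step, and at its saddle point the reacting atoms form a ring of five atoms, with the ester carbonyl group s-cis to the reacting C6-N9 double bond. The height of that saddle point is your second question.

Energies are electronic, at B3LYP-D3(BJ)/def2-SVP; the barrier is counted from the complex of the two partners; each number in a solvent rests on single points at the gas-phase geometries and is set against the gas phase; 0.5 kcal/mol or less counts as about the same.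

For this step the calculation finds a barrier of 21.0 kcal/mol in the gas phase.

The conductor-like model raises the barrier by 0.3 kcal/mol in acetonitrile and raises it by 0.2 kcal/mol in toluene: both count as about the same as in the gas phase.

SMD lowers the barrier by 0.2 kcal/mol in acetonitrile and leaves it unchanged to the tenth of a kcal/mol in toluene: both count as about the same as in the gas phase.

Which of the two continuum models is used, the conductor-like one or SMD, moves the barrier by no more than 0.5 kcal/mol for either solvent.

By charge is meant the IAO charge.

The labelled atoms are C6, N9 and N1 of the diazo unit and C4 and C7 of the alkene: C6-C4 forms, N1-C7 forms, C6-N9 drops to a single bond, C4-C7 drops to a single bond, and N9-N1 is drawn double on both sides of the arrow.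

Signs aside, the labelled atoms bear 0.27 e less charge at the transition state than at the reactant end of the path.

Of every 100 steps computed alike whose labelled atoms bear over 0.10 e less charge, signs aside, at the transition state, acetonitrile in the conductor-like model lowers the barrier in 31, leaves it about the same in 37 and raises it in 32: this step is one of the 37 with about the same barrier; in SMD acetonitrile leaves this step's barrier about the same.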